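I begin with the drawing, and I read it atom by atom. The step is `COC[C:5]1=[CH:6][C@@:4]2(C)[N:10]=[N:7][C@@H:2]1[N:3]=[N:11]2>>COC[c:5]1[cH:2][n:7][n:10][c:4](C)[cH:6]1.[N:3]#[N:11]`. C4 carries a methyl group and is bonded to C6, N10 and N11. C2 carries a hydrogen and is bonded to C5, N7 and N3. C5 sits next to C2 and carries the methoxymethyl group. C6 sits next to C4 and carries a hydrogen. C5 and C6 share a double bond.

So C2 and C4 are the two bridgeheads. Three bridges of two atoms each join them: C5 and C6, N7 and N10, N3 and N11. Each ring of this cage has six atoms.

Now the right-hand side. N3 and N11 have left as dinitrogen. I count two bonds that must break: C4-N11 and N3-C2. The other product is a single six-membered ring with a methyl group and a methoxymethyl group on it.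

The step drawn here, read from left to right, is a retro-Diels-Alder loss of dinitrogen from the bicyclic adduct of an azine and an alkyne.

That settles what happens. Now I write down what is still open. How high is the saddle point above the reactant? How far does that height move when only the level changes? How much energy separates the two ends of the path?

I fix my terms before I quote any energy. What follows is electronic energy at ωB97M-V/def2-TZVP on geometries from B3LYP-D3(BJ)/def2-SVP in the gas phase wherever nothing else is named, with each barrier counted from the reactant at its lowest located minimum.

I take the height now. The calculation finds a 2.1 kcal/mol barrier in electronic energy above the reactant at its lowest located minimum at ωB97M-V/def2-TZVP//B3LYP-D3(BJ)/def2-SVP in the gas phase.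

Next I turn to the level of theory, and I hold the structures still. Keeping the structures of the saddle point and of the minima on both sides as B3LYP-D3(BJ)/def2-SVP gave them, the barrier in electronic energy above the reactant at its lowest located minimum in the gas phase is 1.1 kcal/mol at B3LYP-D3(BJ)/def2-SVP, 1.7 kcal/mol at M06-2X/def2-TZVP, 2.5 kcal/mol at PBE0-D3(BJ)/def2-SVP, 2.3 kcal/mol at ωB97X-D/6-311+G(d,p) and 2.1 kcal/mol at ωB97M-V/def2-TZVP.

I want each shift on its own, so I go through them one at a time, all measured from the level that made the geometries. In electronic energy in the gas phase, the change from B3LYP-D3(BJ)/def2-SVP to M06-2X/def2-TZVP//B3LYP-D3(BJ)/def2-SVP moves the barrier, counted from the reactant at its lowest located minimum, by 0.6 kcal/mol, which counts as about the same. I move on to the next one. In electronic energy in the gas phase, the change from B3LYP-D3(BJ)/def2-SVP to PBE0-D3(BJ)/def2-SVP//B3LYP-D3(BJ)/def2-SVP raises the barrier, counted from the reactant at its lowest located minimum, by 1.4 kcal/mol. One more remains. In electronic energy in the gas phase, the change from B3LYP-D3(BJ)/def2-SVP to ωB97X-D/6-311+G(d,p)//B3LYP-D3(BJ)/def2-SVP raises the barrier, counted from the reactant at its lowest located minimum, by 1.2 kcal/mol.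

That leaves the last question, where the step leads. The step has a reaction energy in electronic energy between the minima at the two ends of the path at B3LYP-D3(BJ)/def2-SVP in the gas phase that comes to -61.4 kcal/mol. The same step has a reaction energy in electronic energy between the minima at the two ends of the path at ωB97M-V/def2-TZVP//B3LYP-D3(BJ)/def2-SVP in the gas phase that comes to -62.2 kcal/mol.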